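Bonds to make and break in `[BH3-:2][NH3+:9].Fc1c(F)c(F)c([C:1](C(F)(F)F)=[O:5])c(F)c1F>>[BH2:2][NH2:9].Fc1c(F)c(F)c([C@H:1](C(F)(F)F)[OH:5])c(F)c1F`: H9-O5 forms, H2-C1 forms, H9-N9 breaks, B2-H2 breaks. Note to self: keep the two hydrogens apart. H2 starts on boron and ends on carbon; H9 starts on nitrogen and ends on oxygen. So one molecule hands over one hydrogen from each of its two heavy atoms, and the other molecule takes up both across its carbonyl group.

Start with `[BH3-:2][NH3+:9]`. As drawn, it is a boron joined to a nitrogen with three hydrogens on each, a formal minus on B2 and a formal plus on N9. The product `[BH2:2][NH2:9]` keeps B2 and N9 joined, has two hydrogens on each of them, and carries no formal charge as drawn. B2-N9 is drawn single on both sides of the arrow.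

Now the other partner. The ketone `[O:5]=[C:1](c1c(F)c(F)c(F)c(F)c1F)C(F)(F)F` has C1 bonded to O5, a trifluoromethyl group and a pentafluorophenyl ring, a six-membered carbon ring with five fluorines on it. C1 has three neighbours here. C1-O5 drops to a single bond. H2-C1 forms, so C1 ends up with four neighbours: O5, the former H2, the trifluoromethyl carbon and the ring carbon. In the alcohol `[OH:5][C@H:1](c1c(F)c(F)c(F)c(F)c1F)C(F)(F)F`, O5 bears the former H9, and C1 carries four different groups and is drawn with a defined configuration. The ring and the trifluoromethyl group stay out of the list of changing bonds.

Count for the step: two bonds form and two break, all of them bonds to H2 or H9. How high is its saddle point?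

Energies are electronic, at B3LYP-D3(BJ)/def2-SVP; the barrier is counted from the complex of the two partners; each number in a solvent rests on single points at the gas-phase geometries and is set against the gas phase; 0.5 kcal/mol or less counts as about the same. The calculation gives the step a barrier of 5.9 kcal/mol in the gas phase. In acetonitrile the conductor-like model raises the barrier by 1.8 kcal/mol and SMD raises it by 3.0 kcal/mol. In toluene the conductor-like model raises the barrier by 1.0 kcal/mol and SMD raises it by 1.1 kcal/mol. Acetonitrile leaves the barrier 0.8 kcal/mol above where toluene leaves it, both in the conductor-like model. The charges are IAO charges. The named atoms are C1 and O5 of the carbonyl group, B2 and N9 of the starting boron-nitrogen unit, and the hydrogens H2 and H9: H9-O5 forms, H2-C1 forms, H9-N9 breaks, B2-H2 breaks, and C1-O5 drops to a single bond. Signs aside, the named atoms bear 0.11 e less charge at the transition state than at the reactant end of the path. In every 100 steps computed alike whose named atoms bear over 0.10 e less charge, signs aside, at the transition state, acetonitrile in the conductor-like model lowers the barrier in 31, raises it in 34 and leaves it about the same in 35: this step belongs to the 34 with the higher barrier; in SMD acetonitrile raises this step's barrier.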